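How high is the barrier of this step, when one saddle point can be quoted as several numbers?

Start with the drawing, `Clc1ccc([N:5]=[N+:3]=[N-:6])cc1.C[C:9](C)=[CH:4]CC#N>>C[C:9]1(C)[N:5](c2ccc(Cl)cc2)[N:3]=[N:6][C@H:4]1CC#N`, and read what sits on the reacting atoms. N5 carries the chlorophenyl ring, N3 stands in the middle of the azide chain, and N6 is its free end. C9 carries two methyl groups, and C4 carries one hydrogen and a cyanomethyl group.

As drawn, from left to right, this step is a 1,3-dipolar cycloaddition of an azide to an alkene.

Two new bonds, N5-C9 and N6-C4, form. The product holds a ring of five atoms.

The forecaster reasoned that the azide would have to bend and the alkene would have to pyramidalize. It thought neither partner would be biased electronically toward the other. The forecaster reasoned that the cyanomethyl group on C4 would activate the double bond only mildly. It reasoned that the two methyl groups would get in the way of the forming N5-C9 bond. For the far end of the path, it reasoned that the ring would gain two bonds but would lose the stabilization of the azide. It expected a quaternary carbon beside the aryl-bearing nitrogen to cost energy as well.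

Now to the calculation. The level is ωB97M-V/def2-TZVP//B3LYP-D3(BJ)/def2-SVP in the gas phase, the energies are given in electronic energy and a barrier is counted from the separated molecules, unless something else is named. The calculation gives a barrier of 17.9 kcal/mol at ωB97M-V/def2-TZVP//B3LYP-D3(BJ)/def2-SVP in the gas phase, in electronic energy, above the separated molecules. As for the height of the saddle point, the blind forecast of 24.0 kcal/mol for the barrier in electronic energy above the separated molecules at ωB97M-V/def2-TZVP//B3LYP-D3(BJ)/def2-SVP in the gas phase turned out 6.1 kcal/mol too high.

Next in line comes a barrier of 18.9 kcal/mol at ωB97M-V/def2-TZVP//B3LYP-D3(BJ)/def2-SVP in the gas phase, in electronic energy with zero-point energy, above the separated molecules. The enthalpy of activation is the difference in enthalpy between the transition state and the starting molecules, the heat that must go in to reach the saddle point at constant pressure. For this step that quantity appears as a barrier of 18.3 kcal/mol at ωB97M-V/def2-TZVP//B3LYP-D3(BJ)/def2-SVP in the gas phase, in enthalpy, above the separated molecules. Free energy comes next, and here the saddle point stands at a barrier of 33.3 kcal/mol at ωB97M-V/def2-TZVP//B3LYP-D3(BJ)/def2-SVP in the gas phase, in free energy (harmonic, 1 atm), above the separated molecules. Treating the low modes after Grimme leads to a barrier of 33.8 kcal/mol at ωB97M-V/def2-TZVP//B3LYP-D3(BJ)/def2-SVP in the gas phase, in free energy (low modes after Grimme, 1 atm), above the separated molecules. The standard state is the remaining switch, with a barrier of 31.4 kcal/mol at ωB97M-V/def2-TZVP//B3LYP-D3(BJ)/def2-SVP in the gas phase, in free energy (harmonic, 1 M), above the separated molecules and a barrier of 31.9 kcal/mol at ωB97M-V/def2-TZVP//B3LYP-D3(BJ)/def2-SVP in the gas phase, in free energy (low modes after Grimme, 1 M), above the separated molecules.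

So far every count began at the separated molecules. The two partners also form a complex at the reactant end of the path, and that minimum is a zero of its own. From that zero the count comes to a barrier of 26.2 kcal/mol at ωB97M-V/def2-TZVP//B3LYP-D3(BJ)/def2-SVP in the gas phase, in electronic energy, above the complex of the two partners. The free-energy count from the same zero stands at a barrier of 28.3 kcal/mol at ωB97M-V/def2-TZVP//B3LYP-D3(BJ)/def2-SVP in the gas phase, in free energy (low modes after Grimme, 1 M), above the complex of the two partners.

The path ends at the ring. The step has a reaction energy of -21.0 kcal/mol at ωB97M-V/def2-TZVP//B3LYP-D3(BJ)/def2-SVP in the gas phase, in electronic energy, between the minima at the two ends of the path. The geometry level shows a reaction energy of -15.7 kcal/mol at B3LYP-D3(BJ)/def2-SVP in the gas phase, in electronic energy, between the minima at the two ends of the path. The two sides also have a reaction energy of -30.3 kcal/mol at ωB97M-V/def2-TZVP//B3LYP-D3(BJ)/def2-SVP in the gas phase, in electronic energy, between the separate, relaxed molecules of the two sides. The blind forecast of -18.0 kcal/mol for the reaction energy in electronic energy between the separate, relaxed molecules of the two sides at ωB97M-V/def2-TZVP//B3LYP-D3(BJ)/def2-SVP in the gas phase turned out 12.3 kcal/mol too high.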